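Question: for the step `CC(C)/[CH:9]=[CH:2]/[CH2:1][SiH2:8]C>>CC(C)[C@@H:9]([SiH2:8]C)[CH:2]=[CH2:1]`, which bonds change, what does the transition state look like, and how high is the barrier?

Answer: Si8-C9 has to form and Si8-C1 has to break. As drawn, from left to right, this step is a 1,3-silyl shift of an allylsilane. The drawing shows what surrounds these atoms. Si8 bears a methyl group and two hydrogens, and all three stay on it in the product. In the reactant, Si8 stands on the methylene carbon C1; C1 is joined to C2, and C2 is joined by a double bond to C9. C9 bears the isopropyl group and one hydrogen. On the product side, Si8 stands on C9, which is now a stereocentre, and C1 and C2 make up a terminal vinyl group. So C1-C2 rises to a double bond and C2-C9 drops to a single bond.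

The silicon therefore has to leave one end of a three-carbon unit and arrive at the other end. This leaves several questions. How stretched are the two silicon-carbon bonds at the transition state? How far has each one come? Where does the transition state lie between reactant and product? What happens to the charges on the atoms involved? How high is the climb, and where does the step end?

The ends of the path provide the reference, with Si8-C1 at 1.90 Å at the reactant end of the path and Si8-C9 at 1.92 Å at the product end of the path. The saddle point, which has a single imaginary frequency of 372i cm-1, shows 2.32 Å for Si8-C9 and 2.34 Å for Si8-C1 at the transition state. For the progress of each bond, charges are IAO charges and bond orders are Wiberg bond orders in the IAO basis, at B3LYP-D3(BJ)/def2-SVP. The two silicon-carbon bonds there have an Si8-C9 bond order of 0.27 at the transition state and an Si8-C1 bond order of 0.26. Si8-C9 has made 29% of its change in bond order, while Si8-C1 has made 73% of its change in bond order. Si8-C1 is further along than Si8-C9 at the transition state. Within the carbon chain, the calculation has a C1-C2 bond order of 1.29 at the transition state and a C2-C9 bond order of 1.29. On average the two forming and breaking bonds stand at 51% of their change in bond order, and the transition state is central. The path runs in one stage.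

Turning to the charges, Si8 shows a charge of 0.80 e on Si8 at the reactant end of the path and a charge of 0.89 e on Si8 at the transition state. The departure carbon C1 has a charge of -0.51 e on C1 at the reactant end of the path and a charge of -0.46 e on C1 at the transition state. The arrival carbon C9 has a charge of -0.14 e on C9 at the reactant end of the path and a charge of -0.27 e on C9 at the transition state.

That leaves the energy of the step. Here, unless something else is named, an energy here is an electronic energy at ωB97M-V/def2-TZVP on geometries from B3LYP-D3(BJ)/def2-SVP in the gas phase and a barrier is counted from the reactant at its lowest located minimum. The climb to the saddle point comes out as a barrier that comes to 47.7 kcal/mol in electronic energy above the reactant at its lowest located minimum at ωB97M-V/def2-TZVP//B3LYP-D3(BJ)/def2-SVP in the gas phase. The step ends with a reaction energy of 3.3 kcal/mol in electronic energy between the reactant and the product, each at its lowest located minimum at ωB97M-V/def2-TZVP//B3LYP-D3(BJ)/def2-SVP in the gas phase.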